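Two bonds have to be made in `C[C:8](C)=[S+:6][O-:4].FC(F)(F)[C:3]#[C:1]C(F)(F)F>>C[C:8]1(C)[S:6][O:4][C:1](C(F)(F)F)=[C:3]1C(F)(F)F`: C8-C3 and O4-C1.

As drawn, from left to right, this step is a 1,3-dipolar cycloaddition of a sulfine (a thiocarbonyl oxide) to an alkyne.

What are the two molecules on the left? The sulfine `C[C:8](C)=[S+:6][O-:4]` is a chain of three atoms, C8, S6 and O4, with a double bond between C8 and S6, a formal positive charge on S6 and a formal negative charge on O4. Two methyl groups stand on C8. The alkyne `FC(F)(F)[C:3]#[C:1]C(F)(F)F` has a triple bond between C3 and C1, and each of these two carbons bears a trifluoromethyl group.

What stands on the right? The product `CC1(C)SOC(C(F)(F)F)=C1C(F)(F)F` is one molecule with a ring of five atoms, in which sulfur and oxygen are direct neighbours. It carries no formal charge on any atom.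

Which atoms take the new bonds? In the sulfine these are the two ends of the chain, C8 and O4, while S6 in the middle takes none. In the alkyne, C3 and C1 take one each.

Does it matter which end of the alkyne meets which end of the sulfine? The alkyne carries the same group at both of its carbons, so swapping C3 and C1 gives the same product.

Which bonds are gone on the right? No drawn bond breaks. C8-S6 drops to a single bond, and C3-C1, triple on the left, is a double bond on the right.

The level is B3LYP-D3(BJ)/def2-SVP in the gas phase, for geometries and harmonic frequencies too; the class is one in which two molecules become one; each reaction energy is the difference between the separate, relaxed molecules of the two sides: what the product side has, less what the reactant side has. This step has an electronic reaction energy of -65.9 kcal/mol; with zero-point energy it stands at -62.0 kcal/mol: a correction of +3.9 kcal/mol. Zero-point energy is what vibrations hold even at absolute zero; where two molecules join, part of their translation and rotation turns into new vibrations, which add to the product side's zero-point energy. Over 22,029 computed steps of every class in which two molecules become one (up to 28 non-hydrogen atoms), the correction has a median of +4.5 kcal/mol, and four in five lie between +3.4 kcal/mol and +5.6 kcal/mol; so a step of no known class is estimated by its electronic reaction energy plus 4.5 kcal/mol, with 1.1 kcal/mol as the margin. That count is mostly of cycloadditions, though, and a whole class of any kind can lie outside its margin. Narrowed to this class (679 counted steps) the median correction is +4.3 kcal/mol and four in five fall between +3.8 kcal/mol and +4.8 kcal/mol; the step told here stands inside that range. The finer rule puts the reaction energy with zero-point energy of a further step of the class at its electronic reaction energy plus 4.3 kcal/mol, margin 0.5 kcal/mol, as far as that range reaches from the median; a margin here is on the correction alone, not on the reaction energy's own accuracy. This step by the coarser rule: -61.4 kcal/mol, against -62.0 kcal/mol from the calculation, a gap of 0.6 kcal/mol, inside that rule's margin of 1.1 kcal/mol. The class's rule, worked likewise: -65.9 kcal/mol plus 4.3 kcal/mol gives -61.6 kcal/mol, 0.4 kcal/mol from the computed -62.0 kcal/mol, inside the class's margin of 0.5 kcal/mol; on this step the class's rule is the closer of the two. A basis as small as def2-SVP describes oxidised sulfur poorly. On the same geometries the more reliable ωB97M-V/def2-TZVP gives this step an electronic reaction energy of -54.4 kcal/mol.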